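`C[S:5]Cc1ccoc1.C[S+:4](C)[CH3:2]`

Structures first. S5 in the neutral partner carries a methyl group and a furylmethyl arm, a methylene linked to a furan ring. S4 in the cation is bonded to three methyl carbons and holds the formal positive charge, and C2 is one of those three carbons. As drawn, the reaction is `C[S:5]Cc1ccoc1.C[S+:4](C)[CH3:2]>>C[S@+:5](Cc1ccoc1)[CH3:2].C[S:4]C`. S5-C2 forms and C2-S4 breaks. On the product side S5 bears three carbon groups and the formal positive charge, while S4 is left with two methyls and no charge.

The step drawn here, read from left to right, is a bimolecular transfer of an alkyl group from an onium salt to a sulfide.

From the structures the forecaster reasoned that the incoming and the departing sulfur were both dialkyl sulfides, so the process should be close to degenerate. The forecaster thought the furylmethyl arm mildly electron-withdrawing next to a methyl, and that S5 would be a slightly weaker donor. The product sulfonium should be a little less comfortable with the positive charge than the starting ion. The forecaster reasoned that the ring stood too remote from the reacting centre for a large effect. The reaction was expected to be almost thermoneutral and tipped slightly uphill. The forecaster pictured the carbon passing through a five-coordinate arrangement with two long partial bonds to sulfur. The forecaster judged a dialkyl sulfide a decent nucleophile and dimethyl sulfide a decent leaving group. The weak pull of the arm should raise the barrier marginally above the purely symmetric case.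

How high is the saddle point, then? Energies are given in electronic energy at ωB97M-V/def2-TZVP//B3LYP-D3(BJ)/ma-def2-SVP (with p functions on hydrogen) in a conductor-like polarizable continuum model of acetonitrile, unless something else is named, and a barrier is counted from the separated molecules; the geometries were optimised in that medium too. The calculation finds a barrier of 26.2 kcal/mol in electronic energy above the separated molecules at ωB97M-V/def2-TZVP//B3LYP-D3(BJ)/ma-def2-SVP (with p functions on hydrogen) in a conductor-like polarizable continuum model of acetonitrile. The blind forecast of 22.0 kcal/mol for the barrier in electronic energy above the separated molecules at ωB97M-V/def2-TZVP//B3LYP-D3(BJ)/ma-def2-SVP (with p functions on hydrogen) in a conductor-like polarizable continuum model of acetonitrile came out 4.2 kcal/mol too low.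

Now the ladder of energy kinds, starting from that bare number. First on it is a barrier of 25.9 kcal/mol in electronic energy with zero-point energy above the separated molecules at ωB97M-V/def2-TZVP//B3LYP-D3(BJ)/ma-def2-SVP (with p functions on hydrogen) in a conductor-like polarizable continuum model of acetonitrile. Then comes a barrier of 26.4 kcal/mol in enthalpy above the separated molecules at ωB97M-V/def2-TZVP//B3LYP-D3(BJ)/ma-def2-SVP (with p functions on hydrogen) in a conductor-like polarizable continuum model of acetonitrile.

The free energy of activation is the gap in free energy between the saddle point and its starting molecules, the quantity that goes into a rate constant.

For this step that quantity stands at a barrier of 35.1 kcal/mol in free energy (harmonic, 1 atm) above the separated molecules at ωB97M-V/def2-TZVP//B3LYP-D3(BJ)/ma-def2-SVP (with p functions on hydrogen) in a conductor-like polarizable continuum model of acetonitrile. Going from electronic energy to free energy (harmonic, 1 atm) at B3LYP-D3(BJ)/ma-def2-SVP (with p functions on hydrogen) in a conductor-like polarizable continuum model of acetonitrile raises the barrier, counted from the separated molecules, by 8.9 kcal/mol. Swapping the treatment of the low modes leaves a barrier of 37.0 kcal/mol in free energy (low modes after Grimme, 1 atm) above the separated molecules at ωB97M-V/def2-TZVP//B3LYP-D3(BJ)/ma-def2-SVP (with p functions on hydrogen) in a conductor-like polarizable continuum model of acetonitrile. A change of standard state brings a barrier of 33.2 kcal/mol in free energy (harmonic, 1 M) above the separated molecules at ωB97M-V/def2-TZVP//B3LYP-D3(BJ)/ma-def2-SVP (with p functions on hydrogen) in a conductor-like polarizable continuum model of acetonitrile. The same change on the low-mode route brings a barrier of 35.1 kcal/mol in free energy (low modes after Grimme, 1 M) above the separated molecules at ωB97M-V/def2-TZVP//B3LYP-D3(BJ)/ma-def2-SVP (with p functions on hydrogen) in a conductor-like polarizable continuum model of acetonitrile.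

The level of theory is the last thing to vary here, on unchanged geometries.

The barrier in electronic energy above the separated molecules in a conductor-like polarizable continuum model of acetonitrile, always with the saddle point and the minima on both sides as optimised at B3LYP-D3(BJ)/ma-def2-SVP (with p functions on hydrogen), comes to 18.5 kcal/mol at B3LYP-D3(BJ)/ma-def2-SVP (with p functions on hydrogen), 19.7 kcal/mol at B3LYP-D3(BJ)/def2-TZVP, 26.4 kcal/mol at ωB97X-D/def2-TZVP and 26.2 kcal/mol at ωB97M-V/def2-TZVP.

Where does the step lead? The path ends with a reaction energy of 0.2 kcal/mol in electronic energy between the minima at the two ends of the path at ωB97M-V/def2-TZVP//B3LYP-D3(BJ)/ma-def2-SVP (with p functions on hydrogen) in a conductor-like polarizable continuum model of acetonitrile. The geometry's level gives a reaction energy of -1.5 kcal/mol in electronic energy between the minima at the two ends of the path at B3LYP-D3(BJ)/ma-def2-SVP (with p functions on hydrogen) in a conductor-like polarizable continuum model of acetonitrile. The step also has a reaction energy of 1.7 kcal/mol in electronic energy between the separate, relaxed molecules of the two sides at ωB97M-V/def2-TZVP//B3LYP-D3(BJ)/ma-def2-SVP (with p functions on hydrogen) in a conductor-like polarizable continuum model of acetonitrile. The blind forecast of 1.5 kcal/mol for the reaction energy in electronic energy between the separate, relaxed molecules of the two sides at ωB97M-V/def2-TZVP//B3LYP-D3(BJ)/ma-def2-SVP (with p functions on hydrogen) in a conductor-like polarizable continuum model of acetonitrile came out 0.2 kcal/mol too low, which counts as a hit.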